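Start with the drawing, and read off which groups sit on or next to the reacting atoms: `COc1ccc([C:7]#[N+:2][O-:1])cc1.C[C:6]1=[CH:3]C1>>COc1ccc([C:7]2=[N:2][O:1][C@H:3]3C[C@@:6]23C)cc1`. As drawn, from left to right, this step is a 1,3-dipolar cycloaddition of a nitrile oxide to an alkene.

What stands on the left? The first molecule, `COc1ccc([C:7]#[N+:2][O-:1])cc1`, has a benzene ring with a methoxy group para to C7. C7 is attached directly to that ring and joined by a triple bond to N2, which bears a formal positive charge. N2 is bonded in turn to O1, which bears a formal negative charge. The second molecule, `C[C:6]1=[CH:3]C1`, is a three-membered carbon ring with a double bond between C6 and C3. What sits on those two carbons? C6 carries a methyl group, C3 carries one hydrogen, and each is also bonded to the methylene carbon of the ring.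

And on the right? The product, `COc1ccc([C:7]2=[N:2][O:1][C@H:3]3C[C@@:6]23C)cc1`, is a single molecule with a five-membered ring running through C7, N2, O1, C3 and C6. Which bonds are new? You can point to two: C7-C6 forms between the carbon on the benzene ring and the carbon with the methyl group, and O1-C3 forms between the oxygen and the carbon with the hydrogen. Which bonds are gone? C6-C3 drops to a single bond, and C7-N2, triple on the left, is double on the right. The formal charges on N2 and O1 are gone as well. You now find four carbon neighbours on C6, while C3 holds O1, C6, the methylene carbon and its hydrogen. The three-membered ring and the five-membered ring share C3-C6.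

Only the level of the energy changes: the geometries are those of B3LYP-D3(BJ)/def2-SVP; each reaction energy is taken between the separate, relaxed molecules of the two sides; the comparison is of electronic energies in the gas phase. This step's reaction energy reads -64.8 kcal/mol at B3LYP-D3(BJ)/def2-SVP and -60.3 kcal/mol at B3LYP-D3(BJ)/def2-TZVP: a shift of +4.5 kcal/mol. In this class, with 1,539 steps counted, the median shift is +4.4 kcal/mol and eight of ten fall between +3.3 kcal/mol and +5.6 kcal/mol; this step is among those counted and lies inside that span. Given a further step of the class, add 4.4 kcal/mol to the value at B3LYP-D3(BJ)/def2-SVP, and the result estimates its reaction energy at B3LYP-D3(BJ)/def2-TZVP, usually to within 1.2 kcal/mol, as far as that span reaches from the median; what the margin covers is the shift's spread among the counted steps, not the error of either level. Worked on this step, -64.8 kcal/mol plus 4.4 kcal/mol makes -60.4 kcal/mol, against -60.3 kcal/mol at B3LYP-D3(BJ)/def2-TZVP; 0.1 kcal/mol apart, inside the margin.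

How often such an estimate holds was counted on some computed cases of the class; for further cases it may hold less often.

With the geometries unchanged, a better level, ωB97M-V/def2-TZVP, gives this step a reaction energy of -71.8 kcal/mol.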